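On the left of `O=[N+]([O-])c1cccc(C[S:1][O:8][CH2:9][C:3]#[CH:7])c1>>O=[N+]([O-])c1cccc(C[S@:1]([CH:7]=[C:3]=[CH2:9])=[O:8])c1`, S1 carries a methylene group joined to an aromatic ring with a nitro group, and its other neighbour is O8. O8 sits on the methylene carbon C9, which is bonded to the alkyne carbon C3, and the alkyne ends in C7, which bears a hydrogen. On the right, S1 bears O8 and C7, and the atoms C7, C3 and C9 make up an allene. As drawn, from left to right, this step is a [2,3]-sigmatropic rearrangement of a propargylic sulfenate to an allenyl sulfoxide. The new bond C7-S1 forms and C9-O8 breaks, and the reacting atoms form a ring of five atoms at the transition state.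

From these structures the forecaster reasoned that bond making and bond breaking would share one cyclic arrangement. No charge-separated intermediate should be needed. It reasoned that the linear alkyne would have to bend as C7 approached S1, and that this would place the barrier a little above that of the allylic case. For the energy of the step, the forecaster judged the sulfur-oxygen single bond of the reactant weak and the carbon-oxygen bond ordinary. The product was expected to gain a strong sulfur-oxygen double bond and a new carbon-sulfur bond. The forecaster thought the change from alkyne to allene would cost a small amount of stability, and that weak conjugation would trim the net gain slightly. It concluded that the step should be clearly downhill.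

The height of the barrier comes next. Energies are given in electronic energy at ωB97M-V/def2-TZVP//B3LYP-D3(BJ)/def2-SVP in the gas phase, unless something else is named, and a barrier is counted from the reactant at its lowest located minimum. The calculation finds a 24.2 kcal/mol barrier in electronic energy above the reactant at its lowest located minimum at ωB97M-V/def2-TZVP//B3LYP-D3(BJ)/def2-SVP in the gas phase. The blind forecast of 18.0 kcal/mol for the barrier in electronic energy above the reactant at its lowest located minimum at ωB97M-V/def2-TZVP//B3LYP-D3(BJ)/def2-SVP in the gas phase was 6.2 kcal/mol too low.

The minimum at the reactant end of the path is a starting point of its own. Counted from there, the step has a 23.4 kcal/mol barrier in electronic energy above the minimum at the reactant end of the path at ωB97M-V/def2-TZVP//B3LYP-D3(BJ)/def2-SVP in the gas phase.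

The geometries now stay fixed while the level changes. With the saddle point and the minima on both sides kept as optimised at B3LYP-D3(BJ)/def2-SVP, the barrier in electronic energy above the reactant at its lowest located minimum in the gas phase comes to 22.0 kcal/mol at B3LYP-D3(BJ)/def2-SVP, 17.3 kcal/mol at B3LYP-D3(BJ)/def2-TZVP, 27.5 kcal/mol at M06-2X/6-311+G(d,p), 28.4 kcal/mol at ωB97X-D/def2-SVP and 24.2 kcal/mol at ωB97M-V/def2-TZVP. Taking the comparisons one at a time, set against B3LYP-D3(BJ)/def2-SVP, B3LYP-D3(BJ)/def2-TZVP//B3LYP-D3(BJ)/def2-SVP lowers the barrier, counted from the reactant at its lowest located minimum, by 4.7 kcal/mol, both in electronic energy in the gas phase. In the opposite sense, set against B3LYP-D3(BJ)/def2-SVP, M06-2X/6-311+G(d,p)//B3LYP-D3(BJ)/def2-SVP raises the barrier, counted from the reactant at its lowest located minimum, by 5.5 kcal/mol, both in electronic energy in the gas phase. A third comparison belongs here: set against B3LYP-D3(BJ)/def2-SVP, ωB97X-D/def2-SVP//B3LYP-D3(BJ)/def2-SVP raises the barrier, counted from the reactant at its lowest located minimum, by 6.4 kcal/mol, both in electronic energy in the gas phase.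

The continuum treatments come last. Going from the gas phase to a conductor-like polarizable continuum model of acetonitrile at B3LYP-D3(BJ)/def2-SVP, in electronic energy, lowers the barrier, counted from the reactant at its lowest located minimum, by 1.1 kcal/mol. Two further treatments stand beside it: going from the gas phase to a conductor-like polarizable continuum model of toluene at B3LYP-D3(BJ)/def2-SVP, in electronic energy, moves the barrier, counted from the reactant at its lowest located minimum, by 0.5 kcal/mol, which counts as about the same. Likewise, going from the gas phase to the SMD (solvation model based on density) continuum model of toluene at B3LYP-D3(BJ)/def2-SVP, in electronic energy, moves the barrier, counted from the reactant at its lowest located minimum, by 0.5 kcal/mol, which counts as about the same.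

The step leads to the allenyl sulfoxide. The path's two ends show a -5.6 kcal/mol reaction energy in electronic energy between the minima at the two ends of the path at ωB97M-V/def2-TZVP//B3LYP-D3(BJ)/def2-SVP in the gas phase. They also show a 1.5 kcal/mol reaction energy in electronic energy between the minima at the two ends of the path at B3LYP-D3(BJ)/def2-SVP in the gas phase. The separated molecules show a -4.8 kcal/mol reaction energy in electronic energy between the separate, relaxed molecules of the two sides at ωB97M-V/def2-TZVP//B3LYP-D3(BJ)/def2-SVP in the gas phase. The blind forecast of -20.0 kcal/mol for the reaction energy in electronic energy between the separate, relaxed molecules of the two sides at ωB97M-V/def2-TZVP//B3LYP-D3(BJ)/def2-SVP in the gas phase was 15.2 kcal/mol too low.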